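Notes to self, starting with what sits on the reacting atoms in `O=[C:9]1[CH2:5]/[C:4](=C\c2ccncc2)[O:1]1>>O=[C:9]=[O:1].C(c1ccncc1)=[C:4]=[CH2:5]`: C9 carries a carbonyl oxygen, C5 is a methylene with two hydrogens, C4 carries an exocyclic double bond to a carbon bearing one hydrogen and a pyridine ring, and O1 links C4 to C9. The step drawn here, read from left to right, is a loss of carbon dioxide from a 4-alkylidene beta-lactone to an allene.

The reactant is one molecule, `O=[C:9]1[CH2:5]/[C:4](=C\c2ccncc2)[O:1]1`. Its lactone ring has four members: O1, C4, C5 and C9, with C9 joined to both O1 and C5. The pyridine ring is attached through its carbon para to nitrogen. Two bonds break, C5-C9 and O1-C4, and these share no atom, so the ring opens into two molecules. C5-C4 rises to a double bond, and C9-O1 rises to a double bond. New on the right: `O=[C:9]=[O:1]`, carbon dioxide, where C9 now bears two double bonds to oxygen, and `[CH2:5]=[C:4]=Cc1ccncc1`, the allene, where C4 now bears two double bonds, one to the methylene end C5 and one to the carbon with the pyridine ring.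

One level throughout, B3LYP-D3(BJ)/def2-SVP, gas phase, geometries and harmonic frequencies included; in this class one molecule passes through the saddle point; each barrier is taken from the reactant at its lowest located minimum. At absolute zero the vibrations still hold energy, the zero-point energy; its change up to the saddle point corrects the electronic barrier. -3.3 kcal/mol: that is the correction of this step, whose barrier is 49.8 kcal/mol in electronic energy and 46.5 kcal/mol with zero-point energy. 60 steps counted for the class: a median correction of -3.0 kcal/mol, four in five between -3.3 kcal/mol and -2.7 kcal/mol; this step's correction lies at the lower end of that range. For a further step of the class: its electronic barrier less 3.0 kcal/mol, margin 0.3 kcal/mol: enough in at least four of five counted steps. On this step the rule predicts 46.8 kcal/mol, the calculation finds 46.5 kcal/mol, 0.3 kcal/mol away, inside the margin.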